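Let us put the step on the board: `C1[N:7](C2CCCCC2)Cc2c(C1)oc(n2)-c1ccccn1.[CH3:5][Br:1]>>c1ccc(-c2nc3c(o2)CC[N@@+:7](C2CCCCC2)([CH3:5])C3)nc1.[Br-:1]`. The step is a substitution of halide by a tertiary amine.

The forecaster thought of a backside attack, with the lone pair of N7 going for C5 while bromide left. It reasoned that two neutral molecules would become an ammonium cation and a bromide anion. It reasoned that the transition state would need charge separation with no outside help, so the barrier should be raised and the transition state should lie late. The forecaster judged N7 a fairly good nucleophile, with three carbon substituents to spread positive charge. It expected the cyclohexyl group and the ring methylene on the oxazole to raise the barrier a little. It argued that attraction between the large substrate and the bromomethane would pull the number down. The forecaster thought the pyridine and oxazole rings too distant to take part directly. The forecaster judged that these effects would balance into one figure for the barrier. The forecaster pictured C5-Br1 as strongly stretched from its normal length at the saddle point. It pictured N7-C5 as well developed but clearly longer than the final bond. The forecaster assumed that the cyclohexyl group next to N7 would keep that distance from getting too short.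

Back to the drawn structures. N7-C5 forms and C5-Br1 breaks. In the product N7 bears four carbon groups and a formal positive charge, beside a bromide ion.

Now we turn to the calculation. The origin of structures and energies is a neural network potential named OrbMol v2. The measure is gas-phase electronic energy, from the isolated molecules, save where noted.

How high is the climb? The calculation arrives at a 24.3 kcal/mol barrier. The blind guess of 18.0 kcal/mol for the barrier lies 6.3 kcal/mol under the calculated value. The path was traced from a single starting conformer.

We want the two changing bonds next, one at a time. GFN2-xTB yielded both the charges and the Wiberg bond orders. Around C5 the computed structure has N7-C5-Br1 at 177° in the transition structure.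

Take the forming bond: the calculation yields an N7-C5 length of 1.50 Å at the product end and an N7-C5 distance of 1.94 Å in the transition structure. The guess of 2.05 Å for N7-C5 is 0.11 Å longer than the calculated value. That same picture carries an N7-C5 bond order of 0.40.

Then the breaking bond. The saddle point carries a C5-Br1 bond order of 0.54. Its distances are a C5-Br1 distance of 1.94 Å at the path's start and a C5-Br1 distance of 2.50 Å at the saddle. The guess of 2.50 Å for C5-Br1 is exactly the calculated value. The potential imitates ωB97M-V/def2-TZVPD.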